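One bond has to be made and one has to be broken in `C/[CH:5]=[CH:2]\[CH2:8][O:4]/[CH:6]=[CH:7]/Cc1ccccc1>>C[C@@H:5]([CH:2]=[CH2:8])[C@@H:7](Cc1ccccc1)[CH:6]=[O:4]`: C7-C5 forms and O4-C8 breaks. In the reactant O4 holds two carbon chains. On one bond it holds C8, which is bonded to C2, and C2 is double-bonded to C5, the carbon that carries the methyl group. On its other bond it holds C6, which is double-bonded to C7, the carbon that carries the benzyl group. Around the new and the lost bond the drawing changes too: C6-O4 rises to a double bond and C8-C2 rises to a double bond, while C7-C6 drops to a single bond and C2-C5 drops to a single bond. The product has an aldehyde group at C6 and a carbon-carbon link between the carbon bearing the benzyl group and the carbon bearing the methyl group. The step drawn here, read from left to right, is a Claisen-type [3,3]-sigmatropic rearrangement of an allyl vinyl or allyl aryl ether, sulfide or amine.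

On which structures do the energies stand? The saddle point and the minima on both sides were optimised at B3LYP-D3(BJ)/def2-SVP in gas phase, and each further level here is a single point on those geometries. At the saddle point the reacting atoms C5, C2, C8, O4, C6 and C7 form a ring of six atoms, in a boat shape.

How high is the barrier on these structures, and what is the reaction energy? How far do those numbers differ from level to level? Unless the sentence names something else, read every energy as electronic energy at B3LYP-D3(BJ)/def2-SVP in the gas phase and every barrier as measured from the reactant at its lowest located minimum. Passing the saddle point takes a barrier of 30.7 kcal/mol in electronic energy above the reactant at its lowest located minimum at B3LYP-D3(BJ)/def2-SVP in the gas phase. From reactant to product, the step comes out with a reaction energy of -13.2 kcal/mol in electronic energy between the reactant and the product, each at its lowest located minimum at B3LYP-D3(BJ)/def2-SVP in the gas phase.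

What does a single point at M06-2X/6-31G(d) give? The step now has a barrier of 40.2 kcal/mol in electronic energy above the reactant at its lowest located minimum at M06-2X/6-31G(d)//B3LYP-D3(BJ)/def2-SVP in the gas phase. Its two ends are separated by a reaction energy of -13.2 kcal/mol in electronic energy between the reactant and the product, each at its lowest located minimum at M06-2X/6-31G(d)//B3LYP-D3(BJ)/def2-SVP in the gas phase. Set against B3LYP-D3(BJ)/def2-SVP, M06-2X/6-31G(d)//B3LYP-D3(BJ)/def2-SVP raises the barrier, counted from the reactant at its lowest located minimum, by 9.5 kcal/mol; both barriers are in electronic energy in the gas phase.

The next basis set in the name brings the question to M06-2X/6-311+G(d,p): what stands there? The saddle point on the same structures comes with a barrier of 38.0 kcal/mol in electronic energy above the reactant at its lowest located minimum at M06-2X/6-311+G(d,p)//B3LYP-D3(BJ)/def2-SVP in the gas phase. For the whole step the calculation finds a reaction energy of -14.2 kcal/mol in electronic energy between the reactant and the product, each at its lowest located minimum at M06-2X/6-311+G(d,p)//B3LYP-D3(BJ)/def2-SVP in the gas phase. Set against B3LYP-D3(BJ)/def2-SVP, M06-2X/6-311+G(d,p)//B3LYP-D3(BJ)/def2-SVP raises the barrier, counted from the reactant at its lowest located minimum, by 7.3 kcal/mol; both barriers are in electronic energy in the gas phase.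

One basis set remains, at M06-2X/def2-TZVP: what are its two numbers? This single point yields a barrier of 39.4 kcal/mol in electronic energy above the reactant at its lowest located minimum at M06-2X/def2-TZVP//B3LYP-D3(BJ)/def2-SVP in the gas phase. The step as a whole has a reaction energy of -12.3 kcal/mol in electronic energy between the reactant and the product, each at its lowest located minimum at M06-2X/def2-TZVP//B3LYP-D3(BJ)/def2-SVP in the gas phase. Set against B3LYP-D3(BJ)/def2-SVP, M06-2X/def2-TZVP//B3LYP-D3(BJ)/def2-SVP raises the barrier, counted from the reactant at its lowest located minimum, by 8.7 kcal/mol; both barriers are in electronic energy in the gas phase.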